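Start with what sits on and next to the reacting atoms, and read it off this reaction: `[H]/N=[C:5](\N/[N:9]=[C:8](/C)O)[NH2:4]>>[H]/N=[C:5]1\N[N:9]1[C:8](C)(O)[NH2:4]`. Its class: steps of two public data sets, computed anew, in which bonds between the same elements form, break and change their order in the same pattern.

Look at C5 in the reactant. What does it carry? Three nitrogens, which makes it the centre of a guanidine unit: N4 as an amino group with two hydrogens, an imino nitrogen with one hydrogen, and a third nitrogen, also with one hydrogen, that links C5 to N9. And N9? It bears no hydrogen, and it has two neighbours: the linking nitrogen by a single bond and C8 by a double bond. Now turn to C8. It carries a methyl group and a hydroxyl group besides N9. You can trace an open chain from C5 through the linking nitrogen and N9 to C8, and the reactant has no ring anywhere. N4 hangs on one end of that chain, and C8 stands at the other.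

What has to change between the two structures? You have two bonds forming and one breaking. The C5-N4 bond breaks and the new C8-N4 bond forms, so the amino group changes its carbon. In the same step, the new C5-N9 bond forms, and C8-N9 drops to a single bond.

What, then, is new in the product? You now see a ring of three atoms: C5, the linking nitrogen and N9. The imino group stays on C5, outside that ring, and C8 now bears four single-bonded partners: the methyl group, the hydroxyl group, N4 and N9.

The geometries come from B3LYP-D3(BJ)/def2-SVP; the barriers, electronic energies in the gas phase, count from the minimum at the reactant end of the path. This step's barrier is 71.1 kcal/mol at M06-2X/def2-TZVP and 70.6 kcal/mol at ωB97M-V/def2-TZVP: it moves by -0.5 kcal/mol. The class's own record, 101 steps computed alike: a median move of -0.8 kcal/mol, eight of ten from -1.9 kcal/mol to +0.4 kcal/mol: this step lies inside that span. For a next step of this class computed alike: add the class's median to the barrier at M06-2X/def2-TZVP and allow for 1.2 kcal/mol: in eight of ten or more of these steps the sum lay that near the barrier at ωB97M-V/def2-TZVP. For this step the sum is 70.3 kcal/mol and the barrier at ωB97M-V/def2-TZVP 70.6 kcal/mol: 0.3 kcal/mol apart, within the allowance; taken as it is, the barrier at M06-2X/def2-TZVP misses that at ωB97M-V/def2-TZVP by 0.5 kcal/mol; this step is one of the 101 steps counted.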